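In the ketene `O=[C:8]=[C:1](Cl)Cl`, C1 carries two chlorine atoms and is doubly bonded to C8, which carries the oxygen. In the alkyne `CC[C:3]#[C:9]CC(C)C`, C3 bears an ethyl group and C9 an isobutyl group. The reaction as drawn is `O=[C:8]=[C:1](Cl)Cl.CC[C:3]#[C:9]CC(C)C>>CC[C:3]1=[C:9](CC(C)C)[C:1](Cl)(Cl)[C:8]1=O`. As drawn, from left to right, this step is a [2+2] cycloaddition of a ketene with an alkyne to a cyclobutenone. Two new bonds appear in the drawing: C1-C9 forms, and C8-C3 forms. C1-C8 drops to a single bond, and C3-C9 is drawn triple on the left and double on the right. The chlorine atoms stay on C1, and the ethyl and isobutyl groups stay on their carbons. The drawn product contains a four-membered ring.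

The saddle point and the minima on both sides were optimised at B3LYP-D3(BJ)/def2-SVP, and every other level discussed here is a single-point energy on those structures. Two questions are open. How high is the barrier at the level of the optimisation, and how far does the number differ at each of the other levels? What do these levels give for the reaction energy?

Unless the sentence names something else, read every energy as electronic energy at B3LYP-D3(BJ)/def2-SVP in the gas phase and every barrier as measured from the complex of the two partners. For this saddle point the calculation finds a barrier of 11.5 kcal/mol above the complex of the two partners, in electronic energy at B3LYP-D3(BJ)/def2-SVP in the gas phase. For the whole path the computed result is a reaction energy of -52.2 kcal/mol between the minima at the two ends of the path, in electronic energy at B3LYP-D3(BJ)/def2-SVP in the gas phase.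

The remaining levels are taken name by name. The first of them returns a barrier of 10.1 kcal/mol above the complex of the two partners, in electronic energy at B3LYP/6-31G(d)//B3LYP-D3(BJ)/def2-SVP in the gas phase. For the reaction it returns a reaction energy of -53.4 kcal/mol between the minima at the two ends of the path, in electronic energy at B3LYP/6-31G(d)//B3LYP-D3(BJ)/def2-SVP in the gas phase. With B3LYP-D3(BJ)/def2-SVP as the reference, B3LYP/6-31G(d)//B3LYP-D3(BJ)/def2-SVP gives a barrier, counted from the complex of the two partners, that is 1.4 kcal/mol lower, in electronic energy in the gas phase.

The level that pairs this basis set with the dispersion term gives a barrier of 8.4 kcal/mol above the complex of the two partners, in electronic energy at B3LYP-D3(BJ)/6-31G(d)//B3LYP-D3(BJ)/def2-SVP in the gas phase. Its value for the reaction is a reaction energy of -55.5 kcal/mol between the minima at the two ends of the path, in electronic energy at B3LYP-D3(BJ)/6-31G(d)//B3LYP-D3(BJ)/def2-SVP in the gas phase. With B3LYP-D3(BJ)/def2-SVP as the reference, B3LYP-D3(BJ)/6-31G(d)//B3LYP-D3(BJ)/def2-SVP gives a barrier, counted from the complex of the two partners, that is 3.1 kcal/mol lower, in electronic energy in the gas phase.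

Now comes another functional with a basis set of its own, and on those geometries it yields a barrier of 13.9 kcal/mol above the complex of the two partners, in electronic energy at M06-2X/6-311+G(d,p)//B3LYP-D3(BJ)/def2-SVP in the gas phase. The reaction comes to a reaction energy of -51.5 kcal/mol between the minima at the two ends of the path, in electronic energy at M06-2X/6-311+G(d,p)//B3LYP-D3(BJ)/def2-SVP in the gas phase. With B3LYP-D3(BJ)/def2-SVP as the reference, M06-2X/6-311+G(d,p)//B3LYP-D3(BJ)/def2-SVP gives a barrier, counted from the complex of the two partners, that is 2.4 kcal/mol higher, in electronic energy in the gas phase.

Two levels remain, both named with the Greek letter omega. The one on the triple-zeta basis set gives a barrier of 14.5 kcal/mol above the complex of the two partners, in electronic energy at ωB97M-V/def2-TZVP//B3LYP-D3(BJ)/def2-SVP in the gas phase. Its reaction value is a reaction energy of -52.4 kcal/mol between the minima at the two ends of the path, in electronic energy at ωB97M-V/def2-TZVP//B3LYP-D3(BJ)/def2-SVP in the gas phase. With B3LYP-D3(BJ)/def2-SVP as the reference, ωB97M-V/def2-TZVP//B3LYP-D3(BJ)/def2-SVP gives a barrier, counted from the complex of the two partners, that is 3.0 kcal/mol higher, in electronic energy in the gas phase.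

The last level uses the basis set of the optimisation and gives a barrier of 13.8 kcal/mol above the complex of the two partners, in electronic energy at ωB97X-D/def2-SVP//B3LYP-D3(BJ)/def2-SVP in the gas phase. For the reaction it yields a reaction energy of -58.7 kcal/mol between the minima at the two ends of the path, in electronic energy at ωB97X-D/def2-SVP//B3LYP-D3(BJ)/def2-SVP in the gas phase. With B3LYP-D3(BJ)/def2-SVP as the reference, ωB97X-D/def2-SVP//B3LYP-D3(BJ)/def2-SVP gives a barrier, counted from the complex of the two partners, that is 2.3 kcal/mol higher, in electronic energy in the gas phase.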